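A: Start with what is drawn. In `C[C@H:6](C(F)(F)F)/[CH:4]=[CH:9]\[CH:3]=[CH2:2]` the saturated carbon C6 bears four things: a methyl group, a trifluoromethyl group, the hydrogen H6 and the chain that begins at C4. The chain runs over C4, C9 and C3 to the methylene end C2.

B: And the other starting structure?

A: `C[C@@H:6](C(F)(F)F)/[CH:4]=[CH:9]\[CH:3]=[CH2:2]`. Same atoms, same links, mirror-image arrangement at C6. The hand drawn is arbitrary: either enantiomer can take either of the two paths.

B: Which bonds change?

A: The same set on both paths. H6-C6 breaks and H6-C2 forms. C6-C4 rises to a double bond and C9-C3 rises to a double bond. C4-C9 drops to a single bond and C3-C2 drops to a single bond. The whole change on one path is `C[C@H:6](C(F)(F)F)/[CH:4]=[CH:9]\[CH:3]=[CH2:2]>>C/[C:6](C(F)(F)F)=[CH:4]\[CH:9]=[CH:3]/[CH3:2]`.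

B: Where, then, is the fork?

A: At the new double bond from C6. The EZ-alkenes path ends in `[CH3:2]/[CH:3]=[CH:9]\[CH:4]=[C:6](/C)C(F)(F)F`, the ZZ-alkenes path in `[CH3:2]/[CH:3]=[CH:9]\[CH:4]=[C:6](\C)C(F)(F)F`. The two products differ in which group on C6 stands cis to C9.

B: What would one say from the structures alone?

A: The forecaster reasoned, mistakenly, that the arrangement at C6 would decide which of its two groups ends up cis to C9; that is set by the conformation about C6-C4 as H6 moves, not by the hand. The forecaster pictured one group on C6 turned outward from the chain, and it thought the other would be turned inward toward C9 and its hydrogen. On the EZ-alkenes path the trifluoromethyl group was expected to take the outward place. On the ZZ-alkenes path it was expected to sit inward. The forecaster judged that the trifluoromethyl group needs more room than the methyl group. It thought the electronic effect of that group on H6 should cancel between the paths. The forecaster expected that the EZ-alkenes path would have the lower barrier, by a definite gap.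

B: Conventions before any energy, please.

A: For everything that comes now, the level is ωB97M-V/def2-TZVP//B3LYP-D3(BJ)/def2-SVP in the gas phase and the energies are given in electronic energy, unless something else is named; a barrier is counted from the reactant at its lowest located minimum.

B: Which barrier, then?

A: The blind forecast that the EZ-alkenes path would have the lower barrier holds: the barrier in electronic energy above the reactant at its lowest located minimum at ωB97M-V/def2-TZVP//B3LYP-D3(BJ)/def2-SVP in the gas phase on the ZZ-alkenes path, 41.7 kcal/mol, is higher than that on the EZ-alkenes path, 40.4 kcal/mol.

B: And the size of the difference?

A: As to the gap, the blind forecast of 2.0 kcal/mol for the gap by which the EZ-alkenes path would lie below the other, both barriers taken in electronic energy above the reactant at its lowest located minimum at ωB97M-V/def2-TZVP//B3LYP-D3(BJ)/def2-SVP in the gas phase, came out 0.7 kcal/mol too large, which counts as a hit. Stated directly, the barrier in electronic energy above the reactant at its lowest located minimum at ωB97M-V/def2-TZVP//B3LYP-D3(BJ)/def2-SVP in the gas phase of the EZ-alkenes path lies 1.3 kcal/mol below that of the ZZ-alkenes path.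

B: How far has the hydrogen moved at each saddle point?

A: One definition: bond orders are Wiberg bond orders in the IAO basis, at B3LYP-D3(BJ)/def2-SVP. With that, H6-C6 and H6-C2 are about equally far along at the EZ-alkenes transition state, and at the ZZ-alkenes transition state, H6-C6 and H6-C2 are about equally far along. As for position, the transition state is central in both paths. Side by side, the two paths are about the same in the mean share of their change in bond order that the two forming and breaking bonds have made, the share of its change in bond order that H6-C2 has made, the share of its change in bond order that H6-C6 has made and the synchronicity, all at the transition state.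

B: Do the product sides differ in energy?

A: On that point, the reaction energy in electronic energy between the separate, relaxed molecules of the two sides at ωB97M-V/def2-TZVP//B3LYP-D3(BJ)/def2-SVP in the gas phase on the EZ-alkenes path, -1.7 kcal/mol, is lower than that on the ZZ-alkenes path, 1.3 kcal/mol.

B: What do the barriers look like at the level of the geometries?

A: There, the barrier in electronic energy above the reactant at its lowest located minimum at B3LYP-D3(BJ)/def2-SVP in the gas phase on the ZZ-alkenes path, 37.2 kcal/mol, and that on the EZ-alkenes path, 36.6 kcal/mol, are about the same.

B: The overall ruling?

A: By the computed barriers, the EZ-alkenes path is favoured over the ZZ-alkenes path, of the paths computed.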